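What bonds change in `CC1(C)N[C:9](C)(C)[CH:8]1[OH:2]>>CC(C)(N[CH:9](C)C)[CH:8]=[O:2]`, and what margin do I keep on the barrier of a further step like it?

The steps classed with this one are steps that start from one molecule, taken from two public data sets and computed anew; they share one pattern of bonds with it: a carbon-hydrogen bond forms, a carbon-carbon bond breaks, a hydrogen-oxygen bond breaks and a carbon-oxygen single bond becomes a double bond. The sorting looks at the changing bonds and at which of them share an atom, at nothing beyond in the molecule; the members hold up to 10 non-hydrogen atoms.

Start with the bonds to be made and broken, by their labels. C9-H2 forms, O2-H2 breaks, C9-C8 breaks, and C8-O2 rises to a double bond. Now look at what carries those atoms. The reactant is a saturated ring of four atoms: one nitrogen and three carbons. The nitrogen bears one hydrogen and is bonded to two ring carbons, C9 and an unlabelled carbon, and each of these two bears two methyl groups. C8 is the fourth ring member. It is bonded to C9 and to the unlabelled carbon, and it bears one hydrogen and a hydroxyl group, whose oxygen is O2 and whose hydrogen is H2. C9 starts with no hydrogen: its four bonds go to the nitrogen, to C8 and to two methyl carbons. At the saddle point, C9, C8, O2 and H2 form a ring of four atoms. The product is an open chain. Its nitrogen links an isopropyl group, built on C9 with the former H2 as its new hydrogen, to the unlabelled carbon, which now carries an aldehyde group made of C8 and O2.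

Both barriers count from the minimum at the reactant end of the path, at B3LYP-D3(BJ)/def2-SVP, with geometries and harmonic frequencies of that level, as an ideal gas at 298.15 K and 1 atm; in this class one molecule passes through the saddle point. Three terms lead from the electronic barrier to the free energy of activation: zero-point energy, thermal enthalpy, and minus the temperature times the entropy, each as a change. This step's barrier goes from 76.9 kcal/mol in electronic energy to 72.2 kcal/mol in free energy: by -4.7 kcal/mol. By itself the entropy term is -0.5 kcal/mol: on one molecule's way to the saddle point, translation and nearly all rotation stay as they were. Among 191 steps of this class the correction runs from -6.4 kcal/mol to -3.9 kcal/mol in four cases of five, with -5.2 kcal/mol as its median; the step told here lies inside that range. The rule to carry over: electronic barrier less 5.2 kcal/mol gives the barrier in free energy, within 1.3 kcal/mol for at least four in five counted steps. Applied here the rule yields 71.7 kcal/mol, the calculation 72.2 kcal/mol; that leaves 0.5 kcal/mol, which is inside the margin.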